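The question asks which bonds change in the step `C=[N:8][C:2](C)(C)C.N[CH:3]=[O:7]>>C=[N:8][CH:3](N)[O:7][C:2](C)(C)C`, and what its barrier is.

The ring of atoms in which the bonds change holds four atoms at the saddle point: N8, C3, O7 and C2, in that order round the ring. The steps of one class all share one pattern of changing bonds between the same elements; in this step a carbon-nitrogen bond forms, a carbon-oxygen bond forms, a carbon-nitrogen bond breaks and a carbon-oxygen double bond becomes a single bond; the members are steps that start from two molecules, taken from a public data set and computed anew. In the steps of one class the same bonds change and the same ones share an atom; the members have at most 10 non-hydrogen atoms.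

One molecule, `C=[N:8][C:2](C)(C)C`, is an imine: a methylene carbon is double-bonded to N8, and N8 carries a tert-butyl group through its central carbon C2, which bears three methyl groups. The other molecule, `N[CH:3]=[O:7]`, is formamide: C3 bears a hydrogen and an amino group and is double-bonded to O7. Of the four ring atoms, C3 alone bears a hydrogen. N8-C3 forms, joining the imine nitrogen to the carbonyl carbon of formamide. C2-N8 breaks, and the tert-butyl group leaves the imine nitrogen. C2-O7 forms, and that same group is then bound to the oxygen of formamide. C3-O7 drops to a single bond. The product `C=[N:8][CH:3](N)[O:7][C:2](C)(C)C` has two new bonds, N8-C3 and C2-O7: C3 now bears N8, O7, the amino group and its hydrogen, O7 bears the tert-butyl group, and N8 bears C3 and the methylene carbon.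

Both barriers count from the separated molecules, at B3LYP-D3(BJ)/def2-SVP, with geometries and harmonic frequencies of that level, as ideal gases at 298.15 K and 1 atm each; in this class two molecules meet at the saddle point. Three terms lead from the electronic barrier to the free energy of activation: zero-point energy, thermal enthalpy, and minus the temperature times the entropy, each as a change. This step has an electronic barrier of 69.1 kcal/mol; in free energy it stands at 81.7 kcal/mol: a correction of +12.6 kcal/mol. At the saddle point the two partners travel and tumble as one body; the free motion that is lost shows in the entropy term, +12.7 kcal/mol by itself. +14.0 kcal/mol is the median correction over 120 of the class's steps, and +11.8 kcal/mol to +15.4 kcal/mol holds four in five of them; the step told here lies inside that range. Adding 14.0 kcal/mol to the electronic barrier of each of these steps gave the one in free energy to within 2.2 kcal/mol in at least four cases in five: the margin to keep. The rule's answer for this step is 83.1 kcal/mol, the calculated barrier 81.7 kcal/mol; they part by 1.4 kcal/mol: inside the margin.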